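`C/[N+:6]([CH2-:5])=[CH:7]/c1ccccc1.FC(F)(F)[C:2]#[CH:9]`

The ring of reacting atoms at the saddle point has five atoms, C5, N6, C7, C2 and C9, and the reaction labels them: `C/[N+:6]([CH2-:5])=[CH:7]/c1ccccc1.FC(F)(F)[C:2]#[CH:9]>>C[N:6]1[CH2:5][CH:9]=[C:2](C(F)(F)F)[C@H:7]1c1ccccc1`.

Which atoms does each partner bring? The first partner brings three: C5, N6 and C7. N6 carries a methyl group and a positive formal charge, and it is bonded to both carbons, by a double bond to C7 and a single bond to C5. C5 is a methylene end with a negative formal charge, and C7 carries one hydrogen and the phenyl group. The second partner brings two: C2 and C9, joined by a triple bond. C2 carries the trifluoromethyl group and C9 carries one hydrogen.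

Which new bonds are needed? Two bonds form, C7-C2 and C5-C9. Each joins one end of the chain C5, N6, C7 to one end of the triple bond.

Which end goes to which? The product as drawn settles that. The carbon with the phenyl group is bonded to the carbon with the trifluoromethyl group, and the methylene carbon is bonded to the carbon with the hydrogen.

What becomes of the bonds already present? C7-N6 drops to a single bond, and C2-C9 drops to a double bond. C5-N6 is drawn single on both sides of the arrow. The two formal charges of the first partner are gone from the drawn product.

What does the product look like? It holds a five-membered ring of N6, C5, C9, C2 and C7, with one double bond in it, between C2 and C9. N6 keeps its methyl group, and C7 is now a stereocentre that bears the phenyl group and stands next to N6 and C2.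

No structure was relaxed in a solvent: each number there rests on single points at the gas-phase geometries and is set against the gas phase; energies are electronic, at B3LYP-D3(BJ)/def2-SVP, the barrier counted from the complex of the two partners; 0.5 kcal/mol or less counts as about the same.

The calculation gives a barrier of 1.9 kcal/mol in the gas phase for this step.

With the conductor-like model, acetonitrile lowers the barrier by 0.3 kcal/mol; toluene lowers it by 0.1 kcal/mol: both count as about the same as in the gas phase.

With SMD, acetonitrile lowers the barrier by 0.3 kcal/mol; toluene lowers it by 0.1 kcal/mol: both count as about the same as in the gas phase.

For each solvent the two continuum models, the conductor-like one and SMD, give barriers within 0.5 kcal/mol of each other.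

The charges are IAO charges.

The labelled atoms are, as drawn, the methylene carbon C5, the nitrogen N6, the phenyl-bearing carbon C7 and the two carbons C2 and C9 of the triple bond; at them C7-C2 and C5-C9 form, C7-N6 drops to a single bond and C2-C9 drops to a double bond.

The labelled atoms bear about as much charge, whatever its sign, at the transition state as at the reactant end of the path.

Take 100 steps computed alike whose labelled atoms bear about as much charge, signs aside, at the transition state: acetonitrile in the conductor-like model lowers the barrier in 51 of them, leaves it about the same in 33 and raises it in 16; this step is among the 33 with about the same barrier; in SMD acetonitrile leaves this step's barrier about the same.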